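Take the groups around the reacting atoms in this drawing: `O=[C:9]=[C:5](F)F.CC(=O)[C:3]#[C:4]C(F)(F)F>>CC(=O)[C:3]1=[C:4](C(F)(F)F)[C:5](F)(F)[C:9]1=O`. The step drawn here, read from left to right, is a [2+2] cycloaddition of a ketene with an alkyne to a cyclobutenone.

What do you have on the left? The ketene `O=[C:9]=[C:5](F)F` has a chain of two carbons: C9 bears the oxygen, and C5, double-bonded to C9, bears two fluorine atoms. The alkyne `CC(=O)[C:3]#[C:4]C(F)(F)F` has its triple bond between C3 and C4, and each of these carbons bears one group: an acetyl group on C3, a trifluoromethyl group on C4. Neither alkyne carbon bears a hydrogen.

Which bonds change, and between which atoms? C5-C4 forms, linking the fluorine-bearing carbon of the ketene to the carbon with the trifluoromethyl group. C9-C3 forms, linking the oxygen-bearing carbon of the ketene to the carbon with the acetyl group. C5-C9 drops to a single bond.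

And what is new in the product `CC(=O)[C:3]1=[C:4](C(F)(F)F)[C:5](F)(F)[C:9]1=O`? It has a four-membered carbocycle. C3-C4, triple in the alkyne, is its one double bond. C5 is now a ring carbon with two fluorine atoms, and C9 is a ring ketone carbon, directly bonded to the acetyl-bearing C3.

In this class two molecules meet at the saddle point; level, geometries and harmonic frequencies: B3LYP-D3(BJ)/def2-SVP; ideal gases, 298.15 K, 1 atm each; barriers count from the separated molecules. A free energy of activation holds more than the electronic barrier: the changes in zero-point energy and thermal enthalpy, and the entropy change times minus the temperature. The correction of +13.5 kcal/mol carries this step's electronic barrier, 5.9 kcal/mol, to the barrier in free energy, 19.4 kcal/mol. The entropy term alone comes to +13.5 kcal/mol: at the saddle point two molecules move as one unit, and free motion has turned into vibration. With 102 of the class's steps counted the median correction is +12.4 kcal/mol; four in five range from +10.4 kcal/mol to +14.0 kcal/mol; the step told here lies inside that range. With only the electronic barrier of a further step in hand: add 12.4 kcal/mol, keep 2.0 kcal/mol as margin; at least four of five counted steps lay inside. Applied here the rule yields 18.3 kcal/mol, the calculation 19.4 kcal/mol; that leaves 1.1 kcal/mol, which is inside the margin.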